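Groups before anything else. The reaction as drawn: `C[C:8]([CH:9]=[CH2:2])=[CH2:1].CC/[CH:7]=[N:4]/C>>CC[C@@H:7]1[CH2:2][CH:9]=[C:8](C)[CH2:1][N:4]1C`. C8 carries a methyl group and stands next to the methylene end C1. C9 carries only a hydrogen and stands next to the other methylene end, C2. On the second molecule, C7 carries an ethyl group and N4 carries a methyl group. I commit to the bonds now. C2-C7 forms and C1-N4 forms. C2-C9 drops to a single bond, and so do C8-C1 and C7-N4. C9-C8 rises to a double bond. The product ring has six atoms: N4, C1, C8, C9, C2 and C7.

The step drawn here, read from left to right, is a hetero-Diels-Alder reaction of a diene with a heterodienophile.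

The forecaster reasoned that a methyl group on nitrogen and an ethyl group on carbon would leave the carbon-nitrogen double bond unpolarized by any acceptor. The forecaster judged the electronic match between the partners to be mediocre. It reasoned that the barrier should stand above that of an activated imine. The forecaster expected a clearly negative reaction energy because two pi bonds would be traded for two sigma bonds. It reasoned that the carbon-nitrogen pi bond would make the release smaller than in an all-carbon analogue. The lost diene conjugation and the substituents on the new ring should trim it further.

Now I need a number. The setting, unless another is named: electronic energy, ωB97M-V/def2-TZVP//B3LYP-D3(BJ)/def2-SVP, the gas phase, with a barrier measured from the separated molecules. The transition state computed for this step is the endo one; the exo one lies lower in energy. The calculation puts the saddle point at a 29.2 kcal/mol barrier in electronic energy above the separated molecules at ωB97M-V/def2-TZVP//B3LYP-D3(BJ)/def2-SVP in the gas phase. The blind forecast of 29.0 kcal/mol for the barrier in electronic energy above the separated molecules at ωB97M-V/def2-TZVP//B3LYP-D3(BJ)/def2-SVP in the gas phase turned out 0.2 kcal/mol too low, which counts as a hit.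

That was the bare electronic energy. Next I take the zero-point term, and I write down a 30.9 kcal/mol barrier in electronic energy with zero-point energy above the separated molecules at ωB97M-V/def2-TZVP//B3LYP-D3(BJ)/def2-SVP in the gas phase. At B3LYP-D3(BJ)/def2-SVP in the gas phase, electronic energy with zero-point energy in place of electronic energy raises the barrier, counted from the separated molecules, by 1.7 kcal/mol.

The enthalpy of activation is the heat content of the saddle point minus that of the separated molecules, with zero-point and thermal terms included. For this step I note a 30.1 kcal/mol barrier in enthalpy above the separated molecules at ωB97M-V/def2-TZVP//B3LYP-D3(BJ)/def2-SVP in the gas phase. At B3LYP-D3(BJ)/def2-SVP in the gas phase, enthalpy in place of electronic energy moves the barrier, counted from the separated molecules, by 0.9 kcal/mol: the two values count as about the same.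

On to free energy. The harmonic treatment gives a 43.9 kcal/mol barrier in free energy (harmonic, 1 atm) above the separated molecules at ωB97M-V/def2-TZVP//B3LYP-D3(BJ)/def2-SVP in the gas phase. With Grimme's treatment of the low modes I get a 44.4 kcal/mol barrier in free energy (low modes after Grimme, 1 atm) above the separated molecules at ωB97M-V/def2-TZVP//B3LYP-D3(BJ)/def2-SVP in the gas phase. Now I switch the standard state. The harmonic route gives a 42.1 kcal/mol barrier in free energy (harmonic, 1 M) above the separated molecules at ωB97M-V/def2-TZVP//B3LYP-D3(BJ)/def2-SVP in the gas phase. The Grimme route gives a 42.5 kcal/mol barrier in free energy (low modes after Grimme, 1 M) above the separated molecules at ωB97M-V/def2-TZVP//B3LYP-D3(BJ)/def2-SVP in the gas phase.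

I keep the geometries and change the level. On the geometries optimised at B3LYP-D3(BJ)/def2-SVP, the saddle point's and those of the minima on both sides, the barrier in electronic energy above the separated molecules in the gas phase comes to 22.9 kcal/mol at B3LYP-D3(BJ)/def2-SVP, 32.6 kcal/mol at B3LYP/6-31G(d), 21.1 kcal/mol at PBE0-D3(BJ)/def2-SVP and 29.2 kcal/mol at ωB97M-V/def2-TZVP. I compare each with the level of the geometries. From B3LYP-D3(BJ)/def2-SVP to B3LYP/6-31G(d)//B3LYP-D3(BJ)/def2-SVP the barrier, counted from the separated molecules, rises by 9.7 kcal/mol; both barriers are in electronic energy in the gas phase. From B3LYP-D3(BJ)/def2-SVP to PBE0-D3(BJ)/def2-SVP//B3LYP-D3(BJ)/def2-SVP the barrier, counted from the separated molecules, falls by 1.8 kcal/mol; both barriers are in electronic energy in the gas phase.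

Where does the step lead? The path ends with a reaction energy of -32.4 kcal/mol in electronic energy between the minima at the two ends of the path at ωB97M-V/def2-TZVP//B3LYP-D3(BJ)/def2-SVP in the gas phase. The geometry's own level gives a reaction energy of -32.4 kcal/mol in electronic energy between the minima at the two ends of the path at B3LYP-D3(BJ)/def2-SVP in the gas phase. The separate molecules give a reaction energy of -32.3 kcal/mol in electronic energy between the separate, relaxed molecules of the two sides at ωB97M-V/def2-TZVP//B3LYP-D3(BJ)/def2-SVP in the gas phase. The blind forecast of -27.0 kcal/mol for the reaction energy in electronic energy between the separate, relaxed molecules of the two sides at ωB97M-V/def2-TZVP//B3LYP-D3(BJ)/def2-SVP in the gas phase turned out 5.3 kcal/mol too high.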